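On the left of `C[C@@H:3]1[CH:4]=[C:2](c2ccccc2)[CH2:6][C:1](=O)[O:5]1>>C/[CH:3]=[CH:4]/[C:2](c1ccccc1)=[CH2:6].O=[C:1]=[O:5]` stands a six-membered ring with one oxygen in it. C3 is bonded to the ring oxygen O5 and carries a methyl group and a hydrogen. Its neighbour C4 bears a hydrogen and is joined by a double bond to C2, and C2 carries the phenyl group. Next round the ring comes C6, a plain methylene, and then C1, the carbonyl carbon, which is bonded to O5. To a synthetic chemist this ring is a cyclic ester: C1 and O5 belong to the ester group, and the alkene lies between the carbon that holds the ester oxygen and the methylene beside the carbonyl.

On the right stand two molecules: the diene `C=C(/C=C/C)c1ccccc1`, and `O=C=O`, which is carbon dioxide. One molecule goes in, two come out, and the equation shows no reagent.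

Now count what has to change. Two ring bonds must go. C6-C1, which ties the methylene to the carbonyl carbon, breaks. C3-O5, which ties the ester oxygen to the carbon bearing the methyl group, breaks. What leaves is C1 with its two oxygens, and O5-C1 rises to a double bond. The four carbons C3, C4, C2 and C6 stay joined as a chain. Along that chain C2-C4 drops to a single bond, C6-C2 rises to a double bond and C4-C3 rises to a double bond. C3 is a stereocentre as drawn on the left. On the right it is an alkene carbon, with its methyl group trans to C2 across the new double bond.

No structure was relaxed in a solvent: each number there rests on single points at the gas-phase geometries and is set against the gas phase; energies are electronic, at B3LYP-D3(BJ)/def2-SVP, the barrier counted from the minimum at the reactant end of the path; 0.5 kcal/mol or less counts as about the same.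

The calculation gives the loss of carbon dioxide from this ring a barrier of 31.4 kcal/mol in the gas phase.

The conductor-like model lowers the barrier by 3.3 kcal/mol in acetonitrile and lowers it by 1.7 kcal/mol in toluene.

SMD lowers the barrier by 2.2 kcal/mol in acetonitrile and lowers it by 0.9 kcal/mol in toluene.

Between the conductor-like model and SMD the barrier differs most for acetonitrile: by 1.1 kcal/mol, SMD's being the higher.

Charges are IAO charges.

The labelled atoms are C1, C2, C3, C4, C6 and O5, the atoms of the ring as drawn, and at them C6-C1 breaks, C3-O5 breaks, C6-C2 rises to a double bond, C4-C3 rises to a double bond, O5-C1 rises to a double bond and C2-C4 drops to a single bond.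

Signs aside, the labelled atoms bear 0.22 e more charge at the transition state than at the reactant end of the path.

Of every 100 steps computed alike whose labelled atoms bear over 0.10 e more charge, signs aside, at the transition state, acetonitrile in the conductor-like model lowers the barrier in 64, leaves it about the same in 20 and raises it in 16: this step is one of the 64 with the lower barrier; in SMD acetonitrile lowers this step's barrier.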